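`CO[C:4]([CH:3]=[CH2:6])=[CH2:1].O=C[C:8](Br)=[CH2:2]`

Six atoms make up the ring in which the bonds change: C1, C4, C3 and C6 of one molecule, C8 and C2 of the other. The diene is `[CH2:6]=[CH:3][C:4](=[CH2:1])OC`, a butadiene with a methoxy group on the inner carbon C4; with its labels it is `CO[C:4]([CH:3]=[CH2:6])=[CH2:1]`. C4 is double-bonded to the methylene end C1 and singly bonded to C3, the other inner carbon. C3 carries one hydrogen and is double-bonded to the methylene end C6. The second molecule is `C=C(Br)C=O`, or `O=C[C:8](Br)=[CH2:2]` with its labels, an unsaturated aldehyde. Its alkene carbons are the methylene end C2 and the substituted carbon C8, which bears a bromine atom and the formyl group. The transition state of this step is exo, with the formyl group s-cis to the C8-C2 double bond. Two bonds form: C6-C8 forms between one end of the diene and the substituted alkene carbon, and C1-C2 forms between the other end of the diene and the methylene carbon. Within the diene, C4-C1 and C6-C3 each drop to a single bond, and C3-C4 rises to a double bond. In the second molecule, C8-C2 drops to a single bond. The product is `COC1=CC[C@@](Br)(C=O)CC1`, labelled `CO[C:4]1=[CH:3][CH2:6][C@@:8](Br)(C=O)[CH2:2][CH2:1]1`, a six-membered carbocycle. Read around the ring, its atoms run C4, C3, C6, C8, C2, C1 and back to C4. The methoxy group remains on C4, now an alkene carbon of the ring, and C3 is the ring's other alkene carbon, still with its one hydrogen. C6, C2 and C1 are ring methylene carbons. C8 carries the bromine atom and the intact formyl group, and it is the one stereocentre drawn. C4 and C8 stand opposite each other on the ring, with two atoms between them on either side. 38 reactions that we have computed ourselves make up a card of this reaction's class: each, as drawn, a Diels-Alder reaction, each with a path that joins its two ends; all of them are computed here along the path that puts the dienophile's carbonyl, cyano or nitro group exo (away from the diene's inner carbons) and places the carbon that bears it 1,4 to the diene's substituted carbon on the new ring, and pair a 2-substituted open-chain diene with a 1,1-disubstituted alkene. The level is ωB97M-V/def2-TZVP//B3LYP-D3(BJ)/def2-SVP in the gas phase, the energies are electronic, and a barrier counts from the separated molecules. On the card the middle eight tenths of the barriers run from 14.9 kcal/mol to 18.5 kcal/mol, around a median of 16.8 kcal/mol. How far such an estimate carries, the members show: left out in turn and given the median of the others, they are missed by 1.4 kcal/mol on the mean; for 82% of them the estimate lies within two kcal/mol. The card's estimate for this reaction, made without it, comes to 17.0 kcal/mol. The barrier from the calculation itself is 15.6 kcal/mol. That lies inside the span of the card's middle eight tenths. At 1.4 kcal/mol too high, the estimate's miss is about as large as the card's mean error of 1.4 kcal/mol. At the saddle point, C6-C8 measures 2.51 Å to 2.79 Å in eight of ten of the card's reactions, 2.61 Å by the card's estimate and 2.87 Å in the calculation; C1-C2 measures 1.99 Å to 2.09 Å in eight of ten of the card's reactions, 2.03 Å by the card's estimate and 2.04 Å in the calculation. By how far its bonds have changed, this is an early transition state.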